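`[CH:1]#[N+:6][O-:4].N#CC[N:3]=[CH2:8]>>N#CC[N:3]1[CH:1]=[N:6][O:4][CH2:8]1`

`[CH:1]#[N+:6][O-:4].FC(F)(F)[N:3]=[CH2:8]>>FC(F)(F)[N:3]1[CH:1]=[N:6][O:4][CH2:8]1`

Taken from left to right as drawn, each of the two reactions is a 1,3-dipolar cycloaddition of a nitrile oxide to an imine.

The cyanomethyl member and the trifluoromethyl member differ in one group alone: the substituent on N3, a cyanomethyl group in the one and a trifluoromethyl group in the other. On the left-hand side of each reaction stand two separate molecules: the nitrile oxide, with its chain C1, N6 and O4, and the imine, with N3 doubly bonded to the methylene carbon C8. On the right-hand side stands one molecule, with a ring of five atoms running N3, C1, N6, O4, C8. In both members the right-hand side has two bonds that the left-hand side lacks, C1-N3 and O4-C8. C1-N6 is triple on the left and double on the right; N3-C8 drops to a single bond. The formal charges on N6 and O4 are gone. The changed group is bonded directly to N3 on both sides, and N3 is an atom whose bonds change: on the left it is the imine nitrogen, on the right a ring nitrogen between C1 and C8.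

The level B3LYP-D3(BJ)/def2-SVP and electronic energy are common to the four reaction energies; either member's reaction energy is a difference between the separate, relaxed molecules of the two sides: right-hand side less left-hand side; the same structures, those optimised in the gas phase, are used in both media; lower means further towards the negative; at 1.0 kcal/mol or less apart, two reaction energies are too close to call. Taken in the gas phase, the reaction energy is -40.0 kcal/mol in the cyanomethyl member's case and -39.9 kcal/mol in the trifluoromethyl member's: too close to call, the difference being 0.1 kcal/mol. The cyanomethyl member's reaction energy in a conductor-like polarizable continuum model of toluene amounts to -40.2 kcal/mol, the trifluoromethyl member's to -38.9 kcal/mol; the difference comes to 1.3 kcal/mol, and the lower value belongs to the cyanomethyl member. The difference, the trifluoromethyl member's reaction energy less the cyanomethyl member's, is what a formal exchange would cost or give: the trifluoromethyl member's reaction forwards together with the cyanomethyl member's backwards. Between the gas phase and the conductor-like model of toluene the shifts in reaction energy are -0.2 kcal/mol for the cyanomethyl member, +1.0 kcal/mol for the trifluoromethyl member: the difference goes from +0.1 kcal/mol to +1.3 kcal/mol, a change of 1.2 kcal/mol. In this class, where 79 pairs of 66 reactions are counted, one reaction energy shifts by 0.4 kcal/mol and a pair's difference by 0.4 kcal/mol (median sizes); in eight pairs out of ten the difference changes by 0.8 kcal/mol at most; a lower member can be named in the gas phase in 66 pairs: in the conductor-like model of toluene the same member is lower in 65, the other in none, and the call is too close in 1; this pair is one of the pairs counted for the class. If a pair is a new one of this class, the difference in the conductor-like model of toluene can be put equal to the one in the gas phase, a rule that is off by 0.8 kcal/mol or less eight times out of ten; of the 66 ranked pairs the ranking survives in 65; for a single reaction energy the median shift, 0.4 kcal/mol, is not above the 0.4 kcal/mol by which a difference changes; the counts compare one setting with the other and give no verdict on the continuum model. This pair's own difference changes by 1.2 kcal/mol between the two settings, outside the rule's 0.8 kcal/mol; and a ranking is possible in the conductor-like model of toluene (the cyanomethyl member lower) but not in the gas phase.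

How often such an estimate holds was counted on some computed cases of the class; for further cases it may hold less often.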